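`COC(=O)C[N+:3]([B-:7](Cl)(Cl)[CH2:1][CH:8]=[CH2:4])=[CH2:2]`

One bond to make and one to break, C4-C2 and C1-B7, and the reaction as drawn is `COC(=O)C[N+:3]([B-:7](Cl)(Cl)[CH2:1][CH:8]=[CH2:4])=[CH2:2]>>COC(=O)C[N:3]([B:7](Cl)Cl)[CH2:2][CH2:4][CH:8]=[CH2:1]`. As drawn, from left to right, this step is a transfer of the allyl group from boron to the imine carbon within the adduct of an allylborane with an imine, over a ring of six, giving an aminoborane. The starting molecule is a single species with two formal charges, plus on N3 and minus on B7. C2 is a methylene end, doubly bonded to N3. The allyl group is bonded to B7 through C1, and its double bond lies between C8 and the terminal methylene C4. B7 also bears two chlorine atoms, and N3 bears a methylene arm that ends in a methyl ester. The ring of six in this step is made up of B7, C1, C8, C4, C2 and N3. The product is also a single molecule, with no formal charges: an open chain with the aminoborane nitrogen at one end and a terminal alkene at the other. The new C4-C2 bond joins the imine carbon to the other end of the allyl group. C1-B7 is lost, and C1 is the terminal methylene of the product. C8-C1 rises to a double bond. C4-C8 drops to a single bond, and N3-C2 drops to a single bond as well. B7 has four neighbours on the reactant side and three on the product side. The geometries, the harmonic frequencies and the energies all come from one level, B3LYP-D3(BJ)/def2-SVP in the gas phase; each reaction energy is the difference between the reactant and the product, each at its lowest located minimum: what the product side has, less what the reactant side has; in this class one molecule becomes another; each species counts as an ideal gas at 1 atm, 298.15 K; what is called the entropy term is minus the temperature times the change of entropy: plus where entropy is lost, minus where it is gained. This step's reaction energy: -22.9 kcal/mol in electronic energy, -22.5 kcal/mol in free energy; the correction is +0.4 kcal/mol. This correction is made of +1.2 kcal/mol in zero-point energy and thermal enthalpy and -0.8 kcal/mol in the entropy term. Class aside, over 17,607 computed steps in which one molecule becomes another, none larger than 26 non-hydrogen atoms, the median of the corrections is +0.1 kcal/mol and four in five fall between -1.6 kcal/mol and +3.1 kcal/mol; without a class to go by, the rule by the count of molecules gives the estimate: the electronic reaction energy itself, with a margin of 3.0 kcal/mol. +1.5 kcal/mol is the median correction of 192 counted steps of this one class; four in five of them lie from +0.5 kcal/mol to +2.6 kcal/mol; this step's own correction lies under that range. The reaction energy in free energy of a further step of this class is estimated as its electronic reaction energy plus 1.5 kcal/mol, the margin being 1.1 kcal/mol (how far that range reaches from its median: at least four in five of the counted steps stay within that margin); the margins told here describe the correction's spread, not the reaction energy's accuracy; 1.1 kcal/mol on a median correction of 1.5 kcal/mol: more than half: what the class adds for a further step is the direction of the correction more than a number. On this step the rule by the count of molecules adds nothing: -22.9 kcal/mol against -22.5 kcal/mol computed, 0.4 kcal/mol apart, inside the count's margin of 3.0 kcal/mol. The class's rule, worked likewise: -22.9 kcal/mol plus 1.5 kcal/mol gives -21.4 kcal/mol, and that lies 1.1 kcal/mol from the computed -22.5 kcal/mol, inside the class's margin of 1.1 kcal/mol; on this step the rule by the count of molecules is the closer of the two; since the class's margin is the longer side of the class's range, a step beyond the end nearer the median can still lie inside that margin.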